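The isopropyl member: `CC(=O)[C@H:7]([O:1][C:4](C)=[O:5])[CH2:8]C(C)C>>C[C:4]([OH:5])=[O:1].CC(=O)/[CH:7]=[CH:8]\C(C)C`. The trifluoromethyl member: `CC(=O)[C@H:7]([O:1][C:4](C)=[O:5])[CH2:8]C(F)(F)F>>C[C:4]([OH:5])=[O:1].CC(=O)/[CH:7]=[CH:8]\C(F)(F)F`. Each of the two reactions drawn here, read from left to right, is an ester pyrolysis (syn elimination of an acid from a carboxylic or carbonic ester).

The single change between the two structures is the group on C8: an isopropyl group in the isopropyl member, a trifluoromethyl group in the trifluoromethyl member. Each reactant is the acetate ester of a secondary alcohol that also carries a ketone. C7 holds the ester oxygen O1, one hydrogen and an acetyl group, and it is bonded to C8, a methylene carbon that holds H8 and the changed group. In the acetate unit, C4 is singly bonded to O1 and doubly bonded to O5. The same bonds change in both reactions. H8-O5 forms, H8-C8 breaks and C7-O1 breaks. C8-C7 rises to a double bond, O1-C4 rises to a double bond, and C4-O5 drops to a single bond. O5, H8, C8, C7, O1 and C4 make up a ring of six atoms at the transition state. The changed group stands directly on C8, a reacting atom that loses H8. Both reactions give acetic acid, with the former H8 on O5, and an enone in which the acetyl group on C7 and the changed group on C8 stand cis across the new double bond.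

Each structure is optimised at B3LYP-D3(BJ)/def2-SVP, and the harmonic frequencies are computed on it at the same level; the barriers are given at B3LYP-D3(BJ)/def2-SVP, in the gas phase, all of them; a gap is called only where it is larger than 1.0 kcal/mol; a barrier means, for both members, the height above the reactant at its lowest located minimum; zero-point-corrected means that the zero-point energy of the harmonic vibrations is added to the electronic energy. The isopropyl member comes to a barrier of 48.0 kcal/mol in electronic energy, the trifluoromethyl member to one of 51.9 kcal/mol: the isopropyl member has the lower barrier, by 3.9 kcal/mol. For the isopropyl member the barrier in the zero-point-corrected energy is 43.9 kcal/mol, for the trifluoromethyl member it is 47.3 kcal/mol: the two lie 3.4 kcal/mol apart, and the isopropyl member has the lower barrier. Between electronic energy and the zero-point-corrected energy the two barriers move by -4.1 kcal/mol (the isopropyl member) and -4.6 kcal/mol (the trifluoromethyl member); the gap between the two, counted as the trifluoromethyl member's barrier less the isopropyl member's, changes from +3.9 kcal/mol to +3.4 kcal/mol, by 0.5 kcal/mol. For the 195 pairs counted in this class, which 216 reactions make up, 4.5 kcal/mol is the median size of a barrier's move and 0.2 kcal/mol that of a gap's; eight of ten gaps move by 0.5 kcal/mol or less; 136 of the pairs have a gap that is called in electronic energy: in the zero-point-corrected energy the order is kept in 132 of these, turned round in none and too close to call in 4; the count takes in this pair too. For a further pair of this class, carry the gap over from electronic energy to the zero-point-corrected energy unchanged and allow 0.5 kcal/mol, which covers eight cases of ten; a barrier by itself moves by 4.5 kcal/mol in the median, at least twice as far as a gap (0.2 kcal/mol); what is counted is what the change of the kind of energy does to a pair's gap, not the error of the harmonic treatment. Worked on this pair: a move of 0.5 kcal/mol, within the allowance of 0.5 kcal/mol; the order of the two holds, with the isopropyl member the lower in electronic energy as in the zero-point-corrected energy.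

How often such an estimate holds was counted on some computed cases of the class; for further cases it may hold less often.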